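On seeing the structures, the forecaster thought of a silyl group sliding from carbon to oxygen inside one molecule. The starting material is `CO[C:8](=[O:7])[CH2:9][Si:3](C)(C)C`, an ester with a trimethylsilyl group on the methylene carbon next to the carbonyl. The product is `[CH2:9]=[C:8](OC)[O:7][Si:3](C)(C)C`, where the same silyl group sits on what was the carbonyl oxygen. As drawn, Si3-C9 breaks and Si3-O7 forms. Alongside that, C9-C8 rises to a double bond and C8-O7 drops to a single bond. The labelled reaction is `CO[C:8](=[O:7])[CH2:9][Si:3](C)(C)C>>CO[C:8]([O:7][Si:3](C)(C)C)=[CH2:9]`.

The forecaster pictured silicon tied to the departing carbon and the arriving oxygen at once, in a tight cyclic arrangement. It reasoned that such an arrangement at silicon would be costly to reach, and that the carbonyl oxygen would have to bend toward silicon to get there. The forecaster argued that silicon should tolerate a fifth ligand fairly well. It thought that the methoxy group on C8 would make O7 a keener partner for silicon, and that the methyl groups on silicon would help a little. From this the forecaster concluded that the climb should be one that calls for heating, yet should stay under the cost of simply snapping the bond to silicon.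

On geometry, the forecaster reasoned that a shift through four centres would force both partial bonds to be stretched at once. It expected the bond from silicon to carbon to be clearly lengthened from its normal value, and it expected the new bond to oxygen to be still some way from its final length. The forecaster judged that both bonds would be about equally developed, and it guessed a central transition state.

Now to what the calculation finds, starting with the geometry. The silyl group begins with Si3-C9 at 1.92 Å at the reactant end of the path. In the optimised saddle point the same contact appears as Si3-C9 at 2.34 Å at the transition state. The forecast of 2.30 Å for Si3-C9 is 0.04 Å shorter than the calculated value and counts as a hit. On the oxygen side, the saddle point has Si3-O7 at 1.96 Å, and the path ends with Si3-O7 at 1.71 Å at the product end of the path. For this second contact, the blind forecast of 1.98 Å for Si3-O7 at the transition state is 0.02 Å longer than the calculated value and counts as a hit.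

The next question is how far the bonds have come at that point. A word on definitions is needed here: bond orders are Wiberg bond orders in the IAO basis and charges are IAO charges, at B3LYP-D3(BJ)/def2-SVP. Around silicon the computed structure carries an Si3-O7 bond order of 0.41 at the transition state and an Si3-C9 bond order of 0.35. The carbon and oxygen backbone shows a C9-C8 bond order of 1.32 and a C8-O7 bond order of 1.30. Expressed as progress, Si3-O7 stands at 56% of its change in bond order, and Si3-C9 stands at 57% of its change in bond order. As for the course of the path, the path has a single stage. Regarding where the saddle point lies between the two ends, the blind forecast that the transition state would be central holds: the transition state is central.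

The charges can be read in pairs, the starting structure beside the saddle point. Silicon carries a charge of 1.13 e on Si3 at the reactant end of the path and a charge of 1.21 e on Si3 at the transition state. Oxygen has a charge of -0.47 e on O7 at the reactant end of the path and a charge of -0.54 e on O7 at the transition state.

What remains is the energy, and the convention comes with it: what follows is electronic energy at ωB97M-V/def2-TZVP on geometries from B3LYP-D3(BJ)/def2-SVP in the gas phase wherever nothing else is named, with each barrier counted from the reactant at its lowest located minimum. Between the two ends the calculation gives a reaction energy in electronic energy between the separate, relaxed molecules of the two sides at ωB97M-V/def2-TZVP//B3LYP-D3(BJ)/def2-SVP in the gas phase that comes to 3.5 kcal/mol. The climb to the saddle point comes out as a barrier in electronic energy above the reactant at its lowest located minimum at ωB97M-V/def2-TZVP//B3LYP-D3(BJ)/def2-SVP in the gas phase that comes to 37.0 kcal/mol. Set against that number, the blind forecast of 31.0 kcal/mol for the barrier in electronic energy above the reactant at its lowest located minimum at ωB97M-V/def2-TZVP//B3LYP-D3(BJ)/def2-SVP in the gas phase lies 6.0 kcal/mol under the calculated value.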